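The groups on the reacting atoms can be read from the reaction as drawn: `C/[N:2]=[N+:9](\C)[N-:3]c1cccc(F)c1.FC(F)(F)[C:6]#[CH:7]>>C[N:2]1[N:9](C)[N:3](c2cccc(F)c2)[C:6](C(F)(F)F)=[CH:7]1`. The step drawn here, read from left to right, is a 1,3-dipolar cycloaddition of an azimine to an alkyne. The azimine is an open chain of three nitrogens. Its end atom N2 carries a methyl group and is joined by a double bond to the central N9, which bears a second methyl group and the formal positive charge. The other end atom, N3, bears the formal negative charge and an aryl group: a phenyl ring with a fluorine meta to the point of attachment. The alkyne is a chain of three carbons, of which two are joined by the triple bond: C6 carries the trifluoromethyl group, and C7 carries a hydrogen. Two bonds form: N2-C7, from the methyl-bearing end nitrogen to the hydrogen-bearing carbon, and N3-C6, from the aryl-bearing nitrogen to the carbon with the trifluoromethyl group. N2-N9 drops to a single bond. C6-C7, a triple bond in the alkyne, is a double bond in the product. The product is a five-membered ring of three nitrogens and two carbons, and it is drawn with no formal charges. The structures are the gas-phase ones throughout, and a solvent model is laid on them in single-point calculations; barriers are told in electronic energy, at B3LYP-D3(BJ)/def2-SVP; as its zero a barrier has the separated molecules. For this step the calculation gives a barrier of 6.4 kcal/mol in a conductor-like polarizable continuum model of acetonitrile and of 5.4 kcal/mol in the SMD (solvation model based on density) continuum model of acetonitrile, and the shift is -1.0 kcal/mol. Taking the 418 counted steps of the class together, the barrier shifts by a median of -1.0 kcal/mol, in eight of ten steps by -1.5 kcal/mol to -0.5 kcal/mol; this step is one of the counted; it lies within that span. With a further step of the class in view, the barrier in the conductor-like model of acetonitrile less 1.0 kcal/mol serves as the estimate of the one in the SMD model of acetonitrile; the margin that goes with the estimate is 0.5 kcal/mol, the farthest that the span runs from its median; that margin is on the change of model alone. Put to this step, the rule gives 6.4 kcal/mol less 1.0 kcal/mol, or 5.4 kcal/mol: to the tenth the barrier computed in the SMD model of acetonitrile; the barrier in the conductor-like model of acetonitrile, left as it is, lies 1.0 kcal/mol from the value computed in the SMD model of acetonitrile.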